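Read from the drawing, `C1C[N+:2]([O-:3])=[CH:4]C1.C/[CH:6]=[CH:8]/C>>C[C@@H:6]1[C@H:4]2CCC[N:2]2[O:3][C@H:8]1C` has a methyl group on each of C6 and C8, a ring methylene and one hydrogen on C4, and on N2, which bears O3, a second ring methylene. As drawn, from left to right, this step is a 1,3-dipolar cycloaddition of a nitrone to an alkene. The nitrone `[O-:3][N+:2]1=[CH:4]CCC1` is a five-membered ring of N2 and four carbons, with C4 doubly bonded to N2; N2 carries the positive formal charge and O3 the negative one. The alkene `C/[CH:6]=[CH:8]/C` is a four-carbon chain with the C6-C8 double bond in the middle, and its two methyl groups are drawn trans. Two bonds form: C4-C6 joins the ring carbon to one alkene carbon, and O3-C8 joins the oxygen to the other. C4-N2 drops to a single bond, and C6-C8 drops to a single bond. In the product `C[C@H:6]1[C@H:8](C)[O:3][N:2]2CCC[C@H:4]12`, neither N2 nor O3 has a formal charge. A new five-membered ring runs through N2, O3, C8, C6 and C4, and it shares the C4-N2 bond with the ring of the nitrone. C4, C6 and C8 are drawn as stereocentres, each with one hydrogen. A solvent model enters by single points alone, on the geometries optimised in the gas phase; all barriers rest on electronic energies from B3LYP-D3(BJ)/def2-SVP; the zero of every barrier is the separated molecules. From a conductor-like polarizable continuum model of acetonitrile to the SMD (solvation model based on density) continuum model of acetonitrile this step's barrier goes from 13.8 kcal/mol to 14.0 kcal/mol: a change of +0.2 kcal/mol. With 513 steps of this class counted, the shifts centre on a median of -0.6 kcal/mol, with eight of ten inside -1.0 kcal/mol to -0.1 kcal/mol; this step is one of the counted; it lies above that span. Where a further step of this class comes in, the class's rule gives that step's barrier in the SMD model of acetonitrile as the one in the conductor-like model of acetonitrile less 0.6 kcal/mol, the margin being 0.5 kcal/mol (so far does the span reach from its median); the margin is on the shift alone, not on how true either model is; the margin of this class is larger than half of its median shift (0.5 kcal/mol against 0.6 kcal/mol): in eight of ten counted steps the barrier shifts the same way, by -1.0 kcal/mol at one end and -0.1 kcal/mol at the other. Taking this step as the case, 13.8 kcal/mol less 0.6 kcal/mol is 13.2 kcal/mol, while the SMD model of acetonitrile gives 14.0 kcal/mol; the gap, 0.8 kcal/mol, lies outside the margin; without the 0.6 kcal/mol of the rule the gap is 0.2 kcal/mol, the smaller of the two: here the 0.6 kcal/mol takes the estimate further off.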